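Notes to self, starting with what sits at the reacting atoms in `C/[CH:8]=[CH:5]/[CH:4]=[CH:2]\[C:3](Oc1ccccc1)=[C:9]=O>>C[C@H:8]1[CH:5]=[CH:4][CH:2]=[C:3](Oc2ccccc2)[C:9]1=O`: C8 carries a methyl group and one hydrogen, C9 carries the ketene oxygen, and C3, right next to C9, carries a phenoxy group through its ether oxygen. The step drawn here, read from left to right, is a six-electron ring closure of a dienylketene to a cyclohexa-2,4-dienone. The left side is an open-chain molecule, and its one ring is the phenyl ring of the phenoxy group. Reading along the chain from the methyl end: C8 is double-bonded to C5, C5 singly bonded to C4, C4 double-bonded to C2, C2 singly bonded to C3, and C3 double-bonded to C9, which is double-bonded to its oxygen. The C2-C4 double bond is drawn with C3 and C5 cis, and the C5-C8 double bond is drawn with the methyl group and C4 trans. The right side has a second ring beside the phenyl ring, with six members, all of them carbon, one of them a ketone carbon. One bond is new on the product side: C9-C8 forms, and that closes the ring. No bond breaks outright. The remaining changes are among the double bonds: C9-C3, C2-C4 and C5-C8 each drop to a single bond, while C3-C2 and C4-C5 each rise to a double bond. C8 is now a ring carbon with four different neighbours (hydrogen, the methyl group, C5 and C9), and the product is drawn with a defined configuration at this stereocentre. Electronic energies in the gas phase are used throughout; by reaction energy is meant the difference between the reactant and the product, each at its lowest located minimum; one set of geometries, optimised at B3LYP-D3(BJ)/def2-SVP, serves both levels. From B3LYP-D3(BJ)/def2-SVP to B3LYP-D3(BJ)/def2-TZVP this step's reaction energy goes from -33.7 kcal/mol to -29.9 kcal/mol: a shift of +3.8 kcal/mol. Among the 127 steps counted for this class, the median shift is +3.3 kcal/mol, with eight of ten between +2.5 kcal/mol and +4.2 kcal/mol; among those counted, this step lies inside that span. Given a further step of the class, the class's rule gives its reaction energy at B3LYP-D3(BJ)/def2-TZVP as the one at B3LYP-D3(BJ)/def2-SVP plus 3.3 kcal/mol; the margin is 0.9 kcal/mol (how far the span above reaches from its median); such a margin covers the move from one level to the other and says nothing of the error left at the second. Applied to this step, the rule turns -33.7 kcal/mol into -30.4 kcal/mol (plus 3.3 kcal/mol); at B3LYP-D3(BJ)/def2-TZVP the calculation gives -29.9 kcal/mol, 0.5 kcal/mol away, inside the margin.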